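Look at what is drawn here: `N#CC[C:8](CC#N)=[O+:2][O-:7].CC[OH:5]>>CC[O:5][C:8](CC#N)(CC#N)[O:2][OH:7]`. On the left, C8 carries two identical arms, each a methylene group with a cyano group at its end. C8 is drawn double to O2. O2 bears a formal plus charge and is joined to O7, which bears a formal minus charge. The second partner is an alcohol: O5 carries an ethyl group and H5, and H5 is the only hydrogen on oxygen in either partner. On the right, C8 holds four single bonds, to O5, to O2 and to the two arms, and the former H5 sits on O7. You will find both cyano groups and the ethyl group drawn alike on the two sides.

The step drawn here, read from left to right, is an addition of the O-H bond of a single water or alcohol molecule across a carbonyl oxide, computed in the gas phase.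

Now read the bonds off the two sides, as you can do with nothing but the drawing. C8-O5 is a new bond, and so is O7-H5. O5-H5 breaks, and C8-O2 drops to a single bond. C8 has three neighbours on the left and four on the right, and H5 passes from O5 to O7.

For the energies, unless the sentence names something else, read every energy as electronic energy at B3LYP-D3(BJ)/def2-SVP in the gas phase and every barrier as measured from the complex of the two partners. For the bonds, charges are IAO charges and bond orders are Wiberg bond orders in the IAO basis.

Keep your eye on C8-O5, O7-H5 and O5-H5, the three bonds drawn as forming or breaking. 3% of the way along the stretch of the path in which the bonds change, the electronic energy at B3LYP-D3(BJ)/def2-SVP in the gas phase lies 4.2 kcal/mol above the complex of the two partners; C8-O5 measures 2.31 Å (bond order 0.13), O7-H5 measures 1.80 Å (0.11), O5-H5 measures 0.99 Å (0.76).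

Where does the transition state lie? The transition state is reached at 32% of the stretch of the path in which the bonds change. Is that early or late, if you go by the bond orders? Early or late is judged here by the bond orders: on average the three forming and breaking bonds have come 22% of their way at the transition state (early under 40%, late over 60%), which makes it early; the place on the way, in per cent of the stretch, is a second measure. And how high does the transition state stand? The calculation gives a 5.8 kcal/mol barrier in electronic energy above the complex of the two partners at B3LYP-D3(BJ)/def2-SVP in the gas phase. Beside it stands a 4.3 kcal/mol barrier in electronic energy above the complex of the two partners at ωB97M-V/def2-TZVP//B3LYP-D3(BJ)/def2-SVP in the gas phase. The path has a single stage.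

Now take H5, the one atom that changes partners. Do O7-H5 and O5-H5 change one after the other, or as a pair? Along the path O7-H5 and O5-H5 change together. Where do you find these two bonds at the transition state? O7-H5 and O5-H5 are about equally far along at the transition state. And how far along the stretch has each made half of its change? O7-H5 has made half of its change by 46% of the stretch of the path in which the bonds change, and O5-H5 has made half of its change by 46% of that stretch.

Now turn back to C8-O5, and look at it with O7-H5 and O5-H5 beside it. 97% of the way along the stretch of the path in which the bonds change, the electronic energy at B3LYP-D3(BJ)/def2-SVP in the gas phase lies 30.9 kcal/mol below the complex of the two partners; C8-O5 measures 1.43 Å (bond order 0.95), O7-H5 measures 0.98 Å (0.80), O5-H5 measures 1.87 Å (0.06). From the point at 97% of that stretch the energy has 5.3 kcal/mol yet to fall to the minimum at the product end of the path. The step as drawn has a reaction energy of -36.2 kcal/mol in electronic energy between the minima at the two ends of the path at B3LYP-D3(BJ)/def2-SVP in the gas phase.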